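`C[CH2:7][CH:8](C)[NH:2][N:3]=O`

C7-N3, C8-C7 and N2-N3 are the bonds to be made and broken, with C8-N2 also at stake, in the reaction `C[CH2:7][CH:8](C)[NH:2][N:3]=O>>[H]/[N:2]=[CH:8]/C.C[CH2:7][N:3]=O`. A class here gathers steps in which the same bonds change; in this step a carbon-nitrogen bond forms, a carbon-carbon bond breaks, a nitrogen-nitrogen bond breaks and a carbon-nitrogen single bond becomes a double bond; its fellow members are steps that start from one molecule, from a public data set, recomputed here. The class takes in which changing bonds share an atom and leaves out all else in a structure; in size the members go up to 9 non-hydrogen atoms. In the reactant the reacting atoms lie in an open chain: C7 is bonded to C8, C8 to N2 and N2 to N3. C7 is a methylene carbon that bears a methyl group and two hydrogens. C8 is a methine carbon: besides its bonds to C7 and N2, it bears a methyl group and one hydrogen. N2 carries one hydrogen, and N3 carries a doubly bonded oxygen as a nitroso group. The step takes this one molecule apart into two. C8-C7 breaks and N2-N3 breaks, and C7-N3 forms, so the ethyl group that contains C7 passes from C8 to N3. C8-N2 rises to a double bond. At the saddle point C7, C8, N2 and N3 form a ring of four atoms. One product, ethanimine, is new in its carbon-nitrogen double bond, and N2 now has C8 as its only non-hydrogen neighbour. The other product, nitrosoethane, has the new C7-N3 bond, and N3 now bears the ethyl group in place of N2. The two barriers told here count from the minimum at the reactant end of the path; in this class one molecule passes through the saddle point; all at B3LYP-D3(BJ)/def2-SVP in the gas phase, the geometries and harmonic frequencies too. Vibrations keep half a quantum each even at absolute zero: the zero-point energy; its change on the way to the saddle point goes into the barrier. This step's barrier is 72.7 kcal/mol in electronic energy and 69.1 kcal/mol with zero-point energy: a correction of -3.6 kcal/mol. 55 steps of the class are counted: their median correction is -3.0 kcal/mol, and four of five run from -3.9 kcal/mol to -1.9 kcal/mol; this step's correction lies inside that range. To estimate a further step of this class, take 3.0 kcal/mol off its electronic barrier and expect to be within 1.1 kcal/mol, as for at least four in five counted steps. On this step the rule predicts 69.7 kcal/mol, the calculation finds 69.1 kcal/mol, 0.6 kcal/mol away, inside the margin.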